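`C[C:2](=[CH2:7])[CH2:6][O:5][C:9](C(F)(F)F)=[NH:4]`

N4-C7 has to be made and O5-C6 has to be broken in `C[C:2](=[CH2:7])[CH2:6][O:5][C:9](C(F)(F)F)=[NH:4]>>C[C:2]([CH2:7][NH:4][C:9](C(F)(F)F)=[O:5])=[CH2:6]`. As drawn, from left to right, this step is a [3,3]-sigmatropic rearrangement of an allylic imidate to an amide (the Overman type). The reactant is an open chain with two unsaturated ends joined through O5. At one end stands C9, which carries a trifluoromethyl group, a double bond to N4 and a single bond to O5; N4 bears one hydrogen and no other substituent. O5 links C9 to C6, a methylene carbon. C6 is attached to C2, and C2 carries a methyl group and a double bond to C7, a terminal methylene carbon. Read along the chain, the reacting atoms run N4, C9, O5, C6, C2, C7, so N4 and C7 are its two ends, and the new bond joins them. At the saddle point these atoms form a ring of six atoms, in a chair shape. Four further bonds change their order in the same step. C9-O5 rises to a double bond and N4-C9 drops to a single bond, while C6-C2 rises to a double bond and C2-C7 drops to a single bond. The trifluoromethyl group on C9 and the methyl group on C2 stay on their carbons. In the product, N4 is bonded to C7, C9 and its hydrogen, O5 is the oxygen of the amide carbonyl on C9, and C6 is now the terminal methylene carbon of the new double bond to C2. Counted from the reactant at its lowest located minimum: electronic energies, gas phase, geometries from B3LYP-D3(BJ)/def2-SVP throughout. From B3LYP/def2-SVP to B3LYP-D3(BJ)/def2-SVP this step's barrier goes from 35.4 kcal/mol to 32.8 kcal/mol: by -2.6 kcal/mol. Of its class 85 steps are computed alike: for them that move has a median of -3.4 kcal/mol, and eight of ten lie between -5.6 kcal/mol and -2.1 kcal/mol: this step lies inside that span. What to allow for on a next step of this class computed alike: 2.2 kcal/mol around the barrier at B3LYP/def2-SVP with the class's median added, as in eight of ten or more of these steps. This step's own sum, 32.0 kcal/mol, misses its barrier at B3LYP-D3(BJ)/def2-SVP by 0.8 kcal/mol: within the allowance; with nothing added the two barriers lie 2.6 kcal/mol apart; this step is itself among the 85 steps counted.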